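The bonds to be made and broken are read from the drawn reaction, `F[C:9]([CH:1]=[CH2:3])=[CH2:5].C[C:7]#[C:8]C#N>>C[C:7]1=[C:8](C#N)[CH2:5][C:9](F)=[CH:1][CH2:3]1`. The step drawn here, read from left to right, is a Diels-Alder reaction with an alkyne as the dienophile. Two bonds are new on the product side, C3-C7 and C5-C8, and each joins a terminal carbon of the diene to a carbon of the alkyne. The diene is a chain of four carbons, C5, C9, C1 and C3, with double bonds C9-C5 and C3-C1 and a single bond C1-C9. C3 and C5 are its methylene ends, C1 carries one hydrogen, and C9 carries the fluorine. The alkyne has its triple bond between C7 and C8, with a methyl group on C7 and a cyano group on C8. The product is one molecule with a six-membered ring, whose atoms run C7, C8, C5, C9, C1, C3. No pair of atoms bonded on the reactant side comes apart. C3-C1 drops to a single bond, C9-C5 drops to a single bond, and C1-C9 rises to a double bond. C7-C8, a triple bond in the alkyne, is a double bond in the ring.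

By reaction energy is meant the difference between the separate, relaxed molecules of the two sides; the two levels differ in how the energy is computed, not in the structures: the geometries are those of B3LYP-D3(BJ)/def2-SVP; the comparison is of electronic energies in the gas phase. From B3LYP-D3(BJ)/def2-SVP to B3LYP-D3(BJ)/def2-TZVP this step's reaction energy goes from -62.7 kcal/mol to -56.5 kcal/mol: a shift of +6.2 kcal/mol. Within the class, over 393 counted steps, the same change of level shifts the reaction energy by +7.1 kcal/mol in the median, by +5.3 kcal/mol to +9.3 kcal/mol in eight of ten; this step, not one of those counted, lies inside that span. As to a further step of the class, the reaction energy at B3LYP-D3(BJ)/def2-TZVP is estimated as the one at B3LYP-D3(BJ)/def2-SVP plus 7.1 kcal/mol, usually to within 2.2 kcal/mol, as far as that span reaches from the median; what the margin covers is the shift's spread among the counted steps, not the error of either level. Worked on this step, -62.7 kcal/mol plus 7.1 kcal/mol makes -55.6 kcal/mol, where B3LYP-D3(BJ)/def2-TZVP gives -56.5 kcal/mol; the difference, 0.9 kcal/mol, is inside the margin; taken over unchanged, the value at B3LYP-D3(BJ)/def2-SVP would lie 6.2 kcal/mol from the one at B3LYP-D3(BJ)/def2-TZVP.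

How often such an estimate holds was counted on some computed cases of the class; for further cases it may hold less often.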